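`c1ccc([N-:2][N+:5]#[CH:7])cc1.O=C[CH:8]=[CH2:6]>>O=C[C@H:8]1[CH:7]=[N:5][N:2](c2ccccc2)[CH2:6]1`

`c1ccc([N-:2][N+:5]#[CH:7])cc1.C[CH:8]=[CH2:6]>>C[C@H:8]1[CH:7]=[N:5][N:2](c2ccccc2)[CH2:6]1`

One class holds both reactions shown: taken from left to right as drawn, either one is a 1,3-dipolar cycloaddition of a nitrile imine to an alkene.

One group separates these two reactions: the formyl member has a formyl group where the methyl member has a methyl group. On the left-hand side of each stand two separate molecules. One is the nitrile imine, a chain of C7, N5 and N2 with a phenyl group on N2, a positive charge on N5, a negative charge on N2 and a triple bond between C7 and N5. The other is the alkene, with its double bond between C8 and the end carbon C6. On the right-hand side of each stands a single molecule with a five-membered ring, made of N2, N5, C7, C8 and C6, and with no formal charge. Two bonds are new, the same in both members: C7-C8 and N2-C6. No bond between two atoms is gone outright. C7-N5 is triple on the left and double on the right, and C8-C6 is double on the left and single on the right. The changed group sits directly on C8, one of the atoms whose bonds change. On the left-hand side C8 is an alkene carbon holding that group; on the right-hand side it is a ring carbon holding it, bonded to C7 and C6.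

Neither kind of energy has structures of its own: structures and harmonic frequencies are those of B3LYP-D3(BJ)/def2-SVP; two reaction energies within 1.0 kcal/mol of each other are too close to call; otherwise the more negative one is named as the lower; either member's reaction energy is a difference between the separate, relaxed molecules of the two sides: right-hand side less left-hand side; neither the level nor the medium changes: each number is a reaction energy at B3LYP-D3(BJ)/def2-SVP in the gas phase; in the zero-point-corrected energy each molecule's electronic energy is raised by the zero-point energy of its harmonic vibrations.

In electronic energy the formyl member shows a reaction energy of -61.2 kcal/mol, the methyl member one of -63.7 kcal/mol; the two differ by 2.5 kcal/mol, with the methyl member the lower.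

In the zero-point-corrected energy, -55.9 kcal/mol is computed as the reaction energy of the formyl member, -58.0 kcal/mol as that of the methyl member; the methyl member's reaction energy is the lower of the two, by 2.1 kcal/mol.

The methyl member's reaction energy less the formyl member's equals the energy of an exchange on paper, in which the methyl member's reaction runs forwards and the formyl member's backwards.

As the kind of energy changes, the formyl member's reaction energy shifts by +5.3 kcal/mol, the methyl member's by +5.7 kcal/mol: the difference goes from -2.5 kcal/mol to -2.1 kcal/mol, a change of 0.4 kcal/mol.

The count for this class covers 178 pairs built from 213 reactions: 0.3 kcal/mol is the median size of a difference's change, 5.2 kcal/mol that of a reaction energy's shift; in eight pairs out of ten the change is 0.5 kcal/mol or less; a lower member is named in electronic energy in 123 pairs; in the zero-point-corrected energy that member stays lower in 117, gives way in none, and the call is too close in 6; this pair is one of the pairs counted for the class.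

For a pair of the class that was not counted, the difference in electronic energy is kept as the estimate in the zero-point-corrected energy, with 0.5 kcal/mol either way covering eight cases out of ten; of the 123 ranked pairs the ranking survives in 117; one reaction energy alone shifts by 5.2 kcal/mol in the median, at least double the 0.3 kcal/mol of a difference; agreement between the two settings is counted; the accuracy of the harmonic treatment is a separate matter.

Held against that rule, this pair's difference changes by 0.4 kcal/mol, within the rule's 0.5 kcal/mol; the methyl member stays the lower member, in electronic energy and in the zero-point-corrected energy.

How often such an estimate holds was counted on some computed cases of the class; for further cases it may hold less often.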